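`[C@H]1(c2ccc3c(c2)OCCO3)C2C(CC(C)(C)CC=2NC(=C1C(O[CH2:8][CH:4]1[CH2:2][CH2:6][N:3]([C:1](OC(C)(C)C)=[O:7])[CH2:5][CH2:9]1)=O)C)=O`

The molecule is built around a dihydropyridine ring whose nitrogen bears a hydrogen. That ring shares a carbon-carbon double bond with a cyclohexenone ring, whose ketone sits next to the shared bond and whose far side carries a pair of methyl groups on the same carbon. The dihydropyridine carbon that carries a hydrogen holds, by a single bond, a benzene ring fused to a dioxane ring. The remaining dihydropyridine carbons carry a methyl group and an ester, and the ester oxygen runs through the methylene C8 to C4 of a piperidine ring. The piperidine nitrogen N3 carries a tert-butyl carbamate through C1, with O7 as its carbonyl oxygen.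

`[C@H]1(c2ccc3c(c2)OCCO3)C2C(CC(C)(C)CC=2NC(=C1C(O[CH2:8][CH:4]1[CH2:2][CH2:6][N:3]([C:1](OC(C)(C)C)=[O:7])[CH2:5][CH2:9]1)=O)C)=O`

The moving part is the ring C9-C5-N3-C6-C2-C4, and every other ring hangs from it through the C4-C8 bond. What happens here is a piperidine ring leaving its chair. Start and end carry the same bonds, and only the torsions about the ring bonds change. The neural network potential OrbMol v2 yielded both energies and geometries.

The forecaster started from plain cyclohexane, taking the cost of leaving its chair and the height of its twist-boat as the yardstick. N3 was judged almost planar, its lone pair being delocalised into the carbamate carbonyl, and this suggested torsions about N3-C5 and N3-C6 that were softer than carbon-carbon ring torsions, with less staggering to lose. The ring also seemed already a little flattened at N3, which made the half-chair-like transition region easier to reach if the flattened section included that atom, and the forecaster therefore placed both barrier and end point somewhat below the carbocyclic values. The carbamate plane was thought to stay conjugated throughout, and with no substituents on C5 or C6 it met no new contact, neither helping nor hindering much. At C4 the forecaster saw C8 begin equatorial and judged that the twist-boat could keep it pseudo-equatorial, adding only a trace of strain from flagpole-like contacts with hydrogens. The large dihydropyridine part lay far from the ring and was taken as passive cargo, with only small changes in its contacts. The picture that emerged was a barrier a little under the cyclohexane figure and a shallow well at the twist-boat.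

The chair is the one in which C8 on C4 is equatorial. The potential was built to copy ωB97M-V with def2-TZVPD. The two minima are a chair and a twist-boat. What does this passage cost? The scale is gas-phase electronic energy, from the starting form. The ring has to cross a barrier of 6.8 kcal/mol. The path was followed from a single initial conformer. The guess of 9.5 kcal/mol for the barrier was 2.7 kcal/mol too high. Where does the step end? The step ends 2.5 kcal/mol above its start. The twist-boat then faces a barrier of 4.3 kcal/mol for the way back. The guess for end minus start, 4.8 kcal/mol, ended up 2.3 kcal/mol too high. How does the ring pass the top? The total pucker of the ring reads 0.59 Å at the top of the barrier, against 0.55 Å in the chair and 0.74 Å in the twist-boat. The sum of the three bond angles at N3 is about 355° in the chair, 360° at the top of the barrier and about 360° in the twist-boat. At the top of the barrier the tilt about N3-C1, counted from flat, comes to about 5°. Other ways out of this chair, and the other chair, were not computed.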